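Notes to self on the amino shift in `C[NH:8][C:5](=[O:1])/[C:4](O)=[N:7]\O`, which goes to `C[NH:8][N:7](O)[C:4](O)=[C:5]=[O:1]`. Start with what is drawn. N8 carries a methyl group and one hydrogen, and in the reactant it is the amide nitrogen on C5. C5 is the carbonyl carbon, double-bonded to O1 and single-bonded to C4. C4 bears a hydroxyl group and is double-bonded to N7, and N7 bears a hydroxyl group of its own. In the product N8 sits on N7, and C4, C5 and O1 make up a cumulated chain with the hydroxyl group still on C4.

The bookkeeping: N8-N7 forms and N8-C5 breaks. C4-N7 drops to a single bond and C4-C5 rises to a double bond. The atoms N8, C5, C4 and N7 form a ring of four at the transition state, and C5-O1 lies outside that ring.

Now what one would say from the structures alone. The forecaster reasoned that the lone pair on N8 could start on N7 while the amide bond was still largely intact, so that N8-N7 would change before N8-C5. The forecaster saw nowhere to stop along this motion, so it expected one stage through one transition state. The forecaster judged the product a poor trade for the reactant, so the transition state should be late. The forecaster argued that the barrier would be well above that of ordinary shifts, since the amide bond was thought to be stabilised, the nitrogen receiving the group was thought to be a poor terminus, and the product was thought to be high in energy.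

On to the calculation. Two conventions before any number: unless something else is named, an energy here is an electronic energy at B3LYP-D3(BJ)/def2-SVP in the gas phase, and a barrier is counted from the minimum at the reactant end of the path. Also, the bond orders are of Wiberg's kind, in the IAO basis.

The point to look at on the way up is the top of the path, and the things to watch there are the two bonds to N8: at 29% of the stretch of the path in which the bonds change the electronic energy at B3LYP-D3(BJ)/def2-SVP in the gas phase is 89.7 kcal/mol above the minimum at the reactant end of the path, with N8-N7 at 1.90 Å (bond order 0.56), N8-C5 at 1.55 Å (0.80). For the location of the saddle point along the bond changes, the blind forecast that the transition state would be late does not hold: judged by how far the bond changes have come, the transition state is central.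

The height of the climb comes out as an 89.7 kcal/mol barrier in electronic energy above the minimum at the reactant end of the path at B3LYP-D3(BJ)/def2-SVP in the gas phase. A single-point check on the same geometry gives a 90.8 kcal/mol barrier in electronic energy above the minimum at the reactant end of the path at ωB97M-V/def2-TZVP//B3LYP-D3(BJ)/def2-SVP in the gas phase. The blind forecast of 46.0 kcal/mol for the barrier in electronic energy above the minimum at the reactant end of the path at B3LYP-D3(BJ)/def2-SVP in the gas phase came out 43.7 kcal/mol too low.

Next question: which of the two bonds to N8 moves when? Regarding the sequence, the blind forecast that N8-N7 would change before N8-C5 along the path has the numbers leaning in its favour: they put N8-N7 ahead, though not by enough on every measure for a firm call.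

What does the profile look like past the top, and is there a resting place on it? On the shape of the path, the forecast that the path would run in one stage does not hold: the path runs in two stages through a single transition state, with no minimum between them.

Finally the product end of the stretch. Look again at the two distances from N8, and at the energy that remains: at 99% of the stretch of the path in which the bonds change the electronic energy at B3LYP-D3(BJ)/def2-SVP in the gas phase is 68.9 kcal/mol above the minimum at the reactant end of the path, with N8-N7 at 1.43 Å (bond order 1.00), N8-C5 at 2.40 Å (0.08).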